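`CCS(=O)(=O)CC[C@]12CC[C@](c3n[n:7][c:6](-[c:2]4[cH:3]ccc[c:4]4[CH3:5])[n:9]3[CH3:8])(CC1)CC2`
`Cc1c[c:14](C)[c:11](-[n:13]2[n:12]c(-c3nnc(Nc4cccc(C(F)(F)F)c4)s3)c(=O)c[c:15]2[CH3:10])[cH:17]c1`

A: A benzene ring is bonded through C2-C6 to a triazole ring, and the triazole carries a saturated cage of bridged rings at its far carbon, with an ethylsulfonyl chain on the opposite bridgehead: `CCS(=O)(=O)CC[C@]12CC[C@](c3n[n:7][c:6](-[c:2]4[cH:3]ccc[c:4]4[CH3:5])[n:9]3[CH3:8])(CC1)CC2`, molecule A.

B: Mine joins a benzene ring to a pyridazinone ring through N13-C11, and the pyridazinone carries a ketone and a thiadiazole, which leads on through an amine to a benzene ring with a trifluoromethyl group: `Cc1c[c:14](C)[c:11](-[n:13]2[n:12]c(-c3nnc(Nc4cccc(C(F)(F)F)c4)s3)c(=O)c[c:15]2[CH3:10])[cH:17]c1`, molecule B.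

A: Each shows the passage of two joined aromatic rings through one plane.

B: At the moving part, both have a benzene carbon at one end of the axis and a ring containing nitrogen at the other end.

A: They part at that other end: molecule A offers a triazole carbon there, and molecule B offers a pyridazinone nitrogen.

B: Behind both energies and geometries stands a neural network potential named OrbMol v2.

A: Then read outward from C2-C6 in the first drawing. Of the four atoms beside the axis of molecule A, N9 bears a methyl group, N7 is bare, C4 bears a methyl group and C3 bears a hydrogen.

B: Turn the rings about that bond until they share one plane, and those atoms pair off. In the flat form of molecule A C4 lines up with N7, and C3 with N9.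

A: Now follow the motion through the geometries. The twist about C2-C6 of molecule A goes from about 55° at the start to 0° at the saddle point and to about 55° at the end.

B: Which atoms meet on the two edges? On the edge where C4 of molecule A faces N7, the closest contact at the transition state is H5···N7 at 2.49 Å. On the edge where C3 of molecule A faces N9, the closest contact at the saddle point is H3···H8 at 2.02 Å.

A: And the bond itself? C2-C6 of molecule A is 1.48 Å at all three points.

B: And the angle at the benzene end? At the start the angle C3-C2-C6 of molecule A is 119°, at the saddle point 121°, at the end 119°.

A: The potential was fitted to ωB97M-V in def2-TZVPD.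

B: Molecule B now, read the same way, starting from N13-C11. A third methyl group sits on its benzene ring opposite C11, remote from the moving part. Around N13-C11 of molecule B, C15 bears a methyl group, N12 is bare, C14 bears a methyl group and C17 bears a hydrogen.

A: The same turning sets the pairs. Going through the plane brings C15 of molecule B past C17 and N12 past C14.

B: And the ring planes? At the transition state the angle between the two ring planes of molecule B comes to 1°; it is about 75° at the start and about 75° at the end.

A: Which atoms meet on the edge with the pyridazinone methyl group? On the edge where C15 of molecule B faces C17, the closest contact at the saddle point is H10···H17 at 1.89 Å.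

B: Barriers count from the starting form, as gas-phase electronic energy.

A: The computation returns a 6.5 kcal/mol barrier for molecule A and a 17.1 kcal/mol barrier for molecule B.

B: Each barrier comes from one starting conformer only.

A: Compare the two ends of each passage. End minus start of molecule A is 0.3 kcal/mol, too little to call one the lower. End minus start of molecule B comes to 0.0 kcal/mol, and the two count as level.

B: Each molecule has a single computed saddle point here, and others may exist.

A: Set the two barriers side by side.

B: Molecule B has the higher barrier, 10.6 kcal/mol above that of molecule A.

A: The drawings also part away from the moving bond: the cage and the sulfonyl chain belong to molecule A, the thiadiazole arm and the ketone to molecule B.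

B: These molecules differ in more than the groups next to the axis.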